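`C[Si](C)(C)/[CH:4]=[CH:5]\[CH2:9][O:6][CH:2]=[CH2:1]`

Six atoms carry every change in this step, and at the saddle point they form a ring of six in a chair shape: C1, C2, O6, C9, C5 and C4. The reactant is `C[Si](C)(C)/[CH:4]=[CH:5]\[CH2:9][O:6][CH:2]=[CH2:1]`, an open chain in which O6 links the vinyl group C2-C1 to the methylene carbon C9, and C9 is joined to the double bond C5-C4, whose far end C4 bears the trimethylsilyl group.

Which bonds must change to reach `C[Si](C)(C)[C@H:4]([CH2:1][CH:2]=[O:6])[CH:5]=[CH2:9]`? C1-C4 forms and O6-C9 breaks. Around them the double bonds move over. C2-O6 rises to a double bond, giving the aldehyde group, and C9-C5 rises to a double bond, giving a new vinyl group. C1-C2 drops to a single bond, and C5-C4 drops to a single bond. C4 keeps its silyl group and becomes a stereocentre.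

Where do the geometries come from, and how are the energies counted? Here the level is B3LYP-D3(BJ)/def2-SVP in the gas phase and the energies are given in electronic energy, unless something else is named; a barrier is counted from the reactant at its lowest located minimum. The saddle point and the minima on both sides were optimised there; each of the other levels is a single point on those geometries.

What happens to the barrier when the basis set alone is exchanged? In the calculation, going from B3LYP-D3(BJ)/def2-SVP to B3LYP-D3(BJ)/6-31G(d)//B3LYP-D3(BJ)/def2-SVP, in electronic energy in the gas phase, lowers the barrier, counted from the reactant at its lowest located minimum, by 1.6 kcal/mol.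

What of the three levels with another functional and another basis set? For the next one, going from B3LYP-D3(BJ)/def2-SVP to M06-2X/6-311+G(d,p)//B3LYP-D3(BJ)/def2-SVP, in electronic energy in the gas phase, raises the barrier, counted from the reactant at its lowest located minimum, by 5.7 kcal/mol. Then, going from B3LYP-D3(BJ)/def2-SVP to PBE0-D3(BJ)/def2-TZVP//B3LYP-D3(BJ)/def2-SVP, in electronic energy in the gas phase, raises the barrier, counted from the reactant at its lowest located minimum, by 2.4 kcal/mol. For the remaining one, going from B3LYP-D3(BJ)/def2-SVP to ωB97X-D/def2-TZVP//B3LYP-D3(BJ)/def2-SVP, in electronic energy in the gas phase, raises the barrier, counted from the reactant at its lowest located minimum, by 6.5 kcal/mol.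

How high, then, is the barrier itself at each level? The geometry's own level yields a barrier of 27.5 kcal/mol in electronic energy above the reactant at its lowest located minimum at B3LYP-D3(BJ)/def2-SVP in the gas phase. With the other basis set the computed value is a barrier of 25.9 kcal/mol in electronic energy above the reactant at its lowest located minimum at B3LYP-D3(BJ)/6-31G(d)//B3LYP-D3(BJ)/def2-SVP in the gas phase. The single point that comes next has a barrier of 33.1 kcal/mol in electronic energy above the reactant at its lowest located minimum at M06-2X/6-311+G(d,p)//B3LYP-D3(BJ)/def2-SVP in the gas phase. After it stands a barrier of 29.9 kcal/mol in electronic energy above the reactant at its lowest located minimum at PBE0-D3(BJ)/def2-TZVP//B3LYP-D3(BJ)/def2-SVP in the gas phase. The list of barriers closes with a barrier of 33.9 kcal/mol in electronic energy above the reactant at its lowest located minimum at ωB97X-D/def2-TZVP//B3LYP-D3(BJ)/def2-SVP in the gas phase.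

What does the step release or cost between reactant and product? The optimisation level comes to a -18.5 kcal/mol reaction energy in electronic energy between the separate, relaxed molecules of the two sides at B3LYP-D3(BJ)/def2-SVP in the gas phase. Its partner in basis set has a -18.3 kcal/mol reaction energy in electronic energy between the separate, relaxed molecules of the two sides at B3LYP-D3(BJ)/6-31G(d)//B3LYP-D3(BJ)/def2-SVP in the gas phase. Next in the same order is a -17.7 kcal/mol reaction energy in electronic energy between the separate, relaxed molecules of the two sides at M06-2X/6-311+G(d,p)//B3LYP-D3(BJ)/def2-SVP in the gas phase. The fourth entry is a -17.4 kcal/mol reaction energy in electronic energy between the separate, relaxed molecules of the two sides at PBE0-D3(BJ)/def2-TZVP//B3LYP-D3(BJ)/def2-SVP in the gas phase. The calculation ends on a -17.6 kcal/mol reaction energy in electronic energy between the separate, relaxed molecules of the two sides at ωB97X-D/def2-TZVP//B3LYP-D3(BJ)/def2-SVP in the gas phase.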